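The groups on the reacting atoms can be read straight off the drawing: `[CH:9]#[N+:6][CH2-:1].CCOC(=O)/[CH:7]=[CH:5]/C>>CCOC(=O)[C@H:7]1[CH2:1][N:6]=[CH:9][C@@H:5]1C`. As drawn, from left to right, this step is a 1,3-dipolar cycloaddition of a nitrile ylide to an alkene.

Take the ylide, `[CH:9]#[N+:6][CH2-:1]`, from one end to the other. C9 is the terminal carbon, and apart from its triple bond to N6 it carries one hydrogen and nothing else. N6 bears the formal positive charge and has its two carbon neighbours and no substituent of its own. C1 bears the formal negative charge and two hydrogens, a plain methylene end. The ylide thus brings no group other than hydrogen to either of its reacting carbons.

The substituents stand on the alkene, `CCOC(=O)/[CH:7]=[CH:5]/C`. C7 carries one hydrogen and the ethyl ester group, whose carbonyl carbon is its direct neighbour. C5 carries one hydrogen and a methyl group. The ester group and the methyl group are drawn trans across the double bond between these two carbons. The two alkene carbons differ in what they bear, and so do the two ends of the ylide, so the drawn product has to tell which end meets which.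

The product is `CCOC(=O)[C@H:7]1[CH2:1][N:6]=[CH:9][C@@H:5]1C`. C9-C5 forms: this new bond joins the hydrogen-bearing terminal carbon of the ylide to the carbon with the methyl group. C1-C7 forms: this new bond joins the methylene end to the carbon with the ester group. C5-C7 drops to a single bond. N6-C1 is drawn as a single bond on both sides of the reaction. Going round the product, C7, C1, N6, C9 and C5 make a five-membered ring, and the formal charges are gone. The triple bond of the ylide appears in that ring as a carbon-nitrogen double bond, and C9 keeps its hydrogen. C1 is now a ring methylene between N6 and C7. The ester group and the methyl group stand on neighbouring ring carbons, C7 and C5, both drawn as stereocentres. The ester group itself stays outside the ring, with its bonds as they were drawn in the alkene.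

Counted from the complex of the two partners, the energies are electronic, at B3LYP-D3(BJ)/def2-SVP in the gas phase; how far a bond has come is measured by the share made of its change in Wiberg bond order from end to end of the path. This step's barrier is 6.9 kcal/mol and its reaction energy -60.5 kcal/mol. At the saddle point C9-C5 measures 2.28 Å (bond order 0.29) and C1-C7 measures 2.68 Å (bond order 0.16). There the two forming bonds have come 23% of their way on the mean; in its class, 166 steps computed alike, the median is 23% and eight of ten lie between 17% and 27%: this step lies inside that span. Of these steps the half with a reaction energy of -61.9 kcal/mol or under has its saddle points at a median of 22%, the other half at 24%: in this class the bonds have come less far at the saddle points of the more downhill steps; this step is of the less downhill half. Its class beside two others computed alike, in the order of their median reaction energies; each gives that median and the median of how far the bonds have come at the saddle points: this step's own class, 166 steps: -61.9 kcal/mol, 23%; 43 steps of the kind a retro-Diels-Alder loss of an alkene from a bicyclooctadiene to an arene: -10.3 kcal/mol, 50%; 632 steps of the kind an electrocyclic ring opening of a cyclobutenone to a vinylketene: -1.5 kcal/mol, 59%. Within 6 points of the median of this step's class: there lie eight of ten or more of its steps, and so much a next step of the class has to allow for; less far the more downhill that next step is. For steps of this kind the more reliable ωB97M-V/def2-TZVP puts the reaction energy about 8 kcal/mol lower than B3LYP-D3(BJ)/def2-SVP does, which would make it about -68 kcal/mol for this step. At ωB97M-V/def2-TZVP the median reaction energy for this step's class would be about -70 kcal/mol in place of -61.9 kcal/mol.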